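The question asks how high the barrier of this ring closure is, and how that number depends on the starting point of the count and on the level of theory.

The step as drawn is `Cc1cc([Si](C)(C)C)c[n:2][c:1]1[N:6]=[N+:5]=[N-:4]>>Cc1cc([Si](C)(C)C)c[n:2]2[c:1]1[n:6][n:5][n:4]2`. The azide group sits on C1, with N6 attached to the ring, N5 in the middle of the chain and N4 at its free end. C1 has the ring nitrogen N2 on one side and, on the other, a ring carbon that carries the methyl group. The trimethylsilyl group stands on the second ring carbon counted from N2, on the side away from C1. One bond is drawn as new: N2-N4 forms, and no bond is drawn as breaking. The product carries a five-membered ring of four nitrogens and one carbon, fused to the six-membered ring. As drawn, from left to right, this step is an azide-tetrazole ring closure.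

The forecaster pictured the azide bending toward N2 with no bond breaking. It judged the methyl group weakly donating and the trimethylsilyl group electronically neutral. The forecaster reasoned that N2 is only moderately nucleophilic, so the closure should be harder than in electron-rich analogues. For the energy balance, it reasoned that the new sigma bond and the fused bicycle would be a gain. It argued that giving up the azide and building a ring of four nitrogens would be the price. The balance was expected to favour the fused product.

Energies come next. Unless the sentence names something else, read every energy as electronic energy at ωB97M-V/def2-TZVP on geometries from B3LYP-D3(BJ)/def2-SVP in the gas phase and every barrier as measured from the reactant at its lowest located minimum. The calculation gives the closure a barrier of 18.9 kcal/mol at ωB97M-V/def2-TZVP//B3LYP-D3(BJ)/def2-SVP in the gas phase, in electronic energy, above the reactant at its lowest located minimum. The blind forecast of 22.0 kcal/mol for the barrier in electronic energy above the reactant at its lowest located minimum at ωB97M-V/def2-TZVP//B3LYP-D3(BJ)/def2-SVP in the gas phase was 3.1 kcal/mol too high.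

The starting point of the count is the first setting to examine. The reactant end of the path is a minimum of its own, and counting from there yields a barrier of 18.9 kcal/mol at ωB97M-V/def2-TZVP//B3LYP-D3(BJ)/def2-SVP in the gas phase, in electronic energy, above the minimum at the reactant end of the path.

The level of theory comes next, with the geometries left untouched. The barrier in electronic energy above the reactant at its lowest located minimum in the gas phase, always with the saddle point and the minima on both sides as optimised at B3LYP-D3(BJ)/def2-SVP, comes to 19.0 kcal/mol at B3LYP-D3(BJ)/def2-SVP, 20.1 kcal/mol at M06-2X/6-31G(d), 22.3 kcal/mol at M06-2X/def2-TZVP, 18.7 kcal/mol at PBE0-D3(BJ)/def2-TZVP and 18.9 kcal/mol at ωB97M-V/def2-TZVP. With the first of these values as the reference, in electronic energy in the gas phase, the change from B3LYP-D3(BJ)/def2-SVP to M06-2X/def2-TZVP//B3LYP-D3(BJ)/def2-SVP raises the barrier, counted from the reactant at its lowest located minimum, by 3.3 kcal/mol. Staying with that reference, in electronic energy in the gas phase, the change from B3LYP-D3(BJ)/def2-SVP to PBE0-D3(BJ)/def2-TZVP//B3LYP-D3(BJ)/def2-SVP moves the barrier, counted from the reactant at its lowest located minimum, by 0.3 kcal/mol: the two values count as about the same.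

Where the step leads remains to be said. The closure has a -7.0 kcal/mol reaction energy at ωB97M-V/def2-TZVP//B3LYP-D3(BJ)/def2-SVP in the gas phase, in electronic energy, between the minima at the two ends of the path. The step shows a -1.0 kcal/mol reaction energy at B3LYP-D3(BJ)/def2-SVP in the gas phase, in electronic energy, between the minima at the two ends of the path. The calculation adds a -7.0 kcal/mol reaction energy at ωB97M-V/def2-TZVP//B3LYP-D3(BJ)/def2-SVP in the gas phase, in electronic energy, between the reactant and the product, each at its lowest located minimum. The blind forecast of -5.0 kcal/mol for the reaction energy in electronic energy between the reactant and the product, each at its lowest located minimum at ωB97M-V/def2-TZVP//B3LYP-D3(BJ)/def2-SVP in the gas phase was 2.0 kcal/mol too high, which counts as a hit.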